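The forecaster could see the structures, the bonds that change, the level, the medium and what was asked. It could see no number from the calculation. The reaction before it was `C/[CH:2]=[CH:9]/[CH:3]=[CH2:1].Clc1ccc(C[CH:8]=[O:7])cc1>>C[C@@H:2]1[CH:9]=[CH:3][CH2:1][O:7][C@H:8]1Cc1ccc(Cl)cc1`. The step drawn here, read from left to right, is a hetero-Diels-Alder reaction of a diene with a heterodienophile. Partner A is `[CH2:1]=[CH:3]/[CH:9]=[CH:2]/C`, which bears C1, C2, C3 and C9, and partner B is `[O:7]=[CH:8]Cc1ccc(Cl)cc1`, which bears O7 and C8.

What can be read off the drawing? In the product, C2, C9, C3, C1, O7 and C8 make up a six-membered ring, with a methyl group on C2 and a chlorine-bearing benzyl group on C8. The two bonds that form are C2-C8 and C1-O7. C9-C3 rises to a double bond, C2-C9 and C3-C1 drop to single bonds, and C8-O7 drops to a single bond. The drawing fixes which atoms join, and it holds neither a distance nor an energy.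

What would somebody reason from there? The forecaster reasoned that the carbonyl carbon C8 would be the electrophilic end of the aldehyde. It expected the methyl group on C2 to make that terminus of the diene more nucleophilic, which is probably mistaken, since a methyl there usually makes the far terminus, C1, the more nucleophilic one. The forecaster inferred that C1-O7 should stay considerably longer than C2-C8 at the transition state, and it guessed a length for each of these two bonds. The forecaster pictured both forming bonds still distant from their final lengths. It concluded that the transition state would be central. For the barrier, the forecaster reasoned that an aldehyde without activation and without a Lewis acid should have to climb above an all-carbon cycloaddition with an activated partner. A single figure for that climb was what it would commit to.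

Does the calculation find a transition state joining the two sides? The search ends at a saddle point with a single imaginary frequency of 531i cm-1. The path runs in one stage. At the saddle point the reacting atoms form a ring of six atoms, and the path is the exo one.

Which of the forming bonds carries the motion of that mode? C2-C8 makes up 53% of the stretching of the two forming bonds in the imaginary mode, and C1-O7 makes up 47% of the stretching of the two forming bonds in the imaginary mode.

How long is the carbon-carbon contact at the saddle point? The optimised structure has C2-C8 at 2.09 Å at the transition state. The forecast of 2.10 Å for C2-C8 came out 0.01 Å too long, which counts as a hit.

And the carbon-oxygen contact? In the same structure the calculation has C1-O7 at 1.99 Å. The forecast of 2.50 Å for C1-O7 came out 0.51 Å too long. For scale, the path ends with C2-C8 at 1.54 Å at the product end of the path and C1-O7 at 1.41 Å.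

Where on the path does the saddle point stand? By bond order is meant the Wiberg bond order in the IAO basis, by charge the IAO charge, at B3LYP-D3(BJ)/def2-SVP. The two new contacts appear with C2-C8 with a bond order of 0.45 at the transition state and C1-O7 with a bond order of 0.38. Inside the four-carbon chain the calculation has C2-C9 with a bond order of 1.39, C9-C3 with a bond order of 1.44 and C3-C1 with a bond order of 1.45. The aldehyde's own bond comes in with C8-O7 with a bond order of 1.43. Measured against the ends of the path, C2-C8 has covered 46% of the way to its product bond order, and C1-O7 has covered 39% of the way to its product bond order. The two forming bonds have made 43% of their change in bond order on average. The blind forecast that the transition state would be central holds: the saddle point is central.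

Which way does charge travel between the two molecules? Partner A has given up 0.21 e of charge at the transition state, and partner B has taken up 0.21 e of charge at the transition state. The frontier orbitals of the separate partners stand beside this transfer: the gap from the HOMO of partner A to the LUMO of partner B at B3LYP-D3(BJ)/def2-SVP, 5.3 eV, is smaller than the gap from the HOMO of partner B to the LUMO of partner A at B3LYP-D3(BJ)/def2-SVP, 5.9 eV.

What remains is the energy, and the convention comes before any figure. Unless something else is named, an energy here is an electronic energy at ωB97M-V/def2-TZVP on geometries from B3LYP-D3(BJ)/def2-SVP in the gas phase and a barrier is counted from the separated molecules.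

What does the whole step deliver? The balance between its two sides is a reaction energy that comes to -27.4 kcal/mol between the separate, relaxed molecules of the two sides, in electronic energy at ωB97M-V/def2-TZVP//B3LYP-D3(BJ)/def2-SVP in the gas phase.

What does reaching the saddle point cost each molecule? The electronic distortion energy of partner A at B3LYP-D3(BJ)/def2-SVP in the gas phase, 27.7 kcal/mol, is larger than that of partner B, 15.1 kcal/mol. Against that cost stands an electronic interaction energy of -23.3 kcal/mol between the two distorted partners at the transition state at B3LYP-D3(BJ)/def2-SVP in the gas phase.

How high, then, is the climb? Keeping the structures of the saddle point and of the minima on both sides as B3LYP-D3(BJ)/def2-SVP gave them, the barrier in electronic energy above the separated molecules in the gas phase is 19.6 kcal/mol at B3LYP-D3(BJ)/def2-SVP, 24.0 kcal/mol at M06-2X/6-311+G(d,p), 21.0 kcal/mol at PBE0-D3(BJ)/def2-TZVP, 25.0 kcal/mol at ωB97X-D/6-311+G(d,p) and 25.7 kcal/mol at ωB97M-V/def2-TZVP. The blind forecast of 32.0 kcal/mol for the barrier in electronic energy above the separated molecules at ωB97M-V/def2-TZVP//B3LYP-D3(BJ)/def2-SVP in the gas phase came out 6.3 kcal/mol too high.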